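`C1CC1[N+:2](=[CH2:6])[O-:8].CC[C:1]#[CH:4]`

We start with the ring of five reacting atoms at the saddle point, C6, N2, O8, C1 and C4, in the reaction as drawn: `C1CC1[N+:2](=[CH2:6])[O-:8].CC[C:1]#[CH:4]>>CC[C:1]1=[CH:4][CH2:6][N:2](C2CC2)[O:8]1`. As drawn, from left to right, this step is a 1,3-dipolar cycloaddition of a nitrone to an alkyne.

On the left, N2 carries a formal plus charge and O8 a formal minus charge, and a three-membered carbon ring hangs on N2. The partner has a triple bond between C1 and C4, with an ethyl group on C1 and a hydrogen on C4. Two bonds form, C6-C4 and O8-C1. C6-N2 drops to a single bond, and C4-C1 is drawn double on the right. The product ring has five atoms.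

The saddle point and the minima on both sides are optimised at B3LYP-D3(BJ)/def2-SVP in the gas phase, and every other level here is a single point on those geometries. How high is the barrier to this ring? How far does that number differ from level to level? And what reaction energy comes with each level?

Let us fix our terms: what follows is electronic energy at B3LYP-D3(BJ)/def2-SVP in the gas phase, with each barrier counted from the separated molecules, wherever nothing else is named. The geometry's own level gives a barrier of 8.7 kcal/mol at B3LYP-D3(BJ)/def2-SVP in the gas phase, in electronic energy, above the separated molecules. Changing the basis set alone, we have a barrier of 7.8 kcal/mol at B3LYP-D3(BJ)/6-31G(d)//B3LYP-D3(BJ)/def2-SVP in the gas phase, in electronic energy, above the separated molecules. Keeping the original basis set and changing the density functional, we have a barrier of 7.3 kcal/mol at PBE0-D3(BJ)/def2-SVP//B3LYP-D3(BJ)/def2-SVP in the gas phase, in electronic energy, above the separated molecules. The next single point gives a barrier of 14.6 kcal/mol at M06-2X/def2-TZVP//B3LYP-D3(BJ)/def2-SVP in the gas phase, in electronic energy, above the separated molecules. Two single points remain, and the first of them gives a barrier of 13.9 kcal/mol at ωB97X-D/6-311+G(d,p)//B3LYP-D3(BJ)/def2-SVP in the gas phase, in electronic energy, above the separated molecules. The second gives a barrier of 15.1 kcal/mol at ωB97X-D/def2-TZVP//B3LYP-D3(BJ)/def2-SVP in the gas phase, in electronic energy, above the separated molecules.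

Now we turn to the product side, in the same order of levels. The first two entries are a -51.3 kcal/mol reaction energy at B3LYP-D3(BJ)/def2-SVP in the gas phase, in electronic energy, between the separate, relaxed molecules of the two sides and a -53.5 kcal/mol reaction energy at B3LYP-D3(BJ)/6-31G(d)//B3LYP-D3(BJ)/def2-SVP in the gas phase, in electronic energy, between the separate, relaxed molecules of the two sides. Next we write down a -59.0 kcal/mol reaction energy at PBE0-D3(BJ)/def2-SVP//B3LYP-D3(BJ)/def2-SVP in the gas phase, in electronic energy, between the separate, relaxed molecules of the two sides and a -49.5 kcal/mol reaction energy at M06-2X/def2-TZVP//B3LYP-D3(BJ)/def2-SVP in the gas phase, in electronic energy, between the separate, relaxed molecules of the two sides. The board then takes a -50.9 kcal/mol reaction energy at ωB97X-D/6-311+G(d,p)//B3LYP-D3(BJ)/def2-SVP in the gas phase, in electronic energy, between the separate, relaxed molecules of the two sides and a -50.6 kcal/mol reaction energy at ωB97X-D/def2-TZVP//B3LYP-D3(BJ)/def2-SVP in the gas phase, in electronic energy, between the separate, relaxed molecules of the two sides.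

We go back to the barriers and set each single point against the geometry's own level. For the basis set change, in electronic energy in the gas phase, the change from B3LYP-D3(BJ)/def2-SVP to B3LYP-D3(BJ)/6-31G(d)//B3LYP-D3(BJ)/def2-SVP moves the barrier, counted from the separated molecules, by 0.9 kcal/mol: the two values count as about the same. For the density functional change, in electronic energy in the gas phase, the change from B3LYP-D3(BJ)/def2-SVP to PBE0-D3(BJ)/def2-SVP//B3LYP-D3(BJ)/def2-SVP lowers the barrier, counted from the separated molecules, by 1.4 kcal/mol. At the next entry on the board, in electronic energy in the gas phase, the change from B3LYP-D3(BJ)/def2-SVP to M06-2X/def2-TZVP//B3LYP-D3(BJ)/def2-SVP raises the barrier, counted from the separated molecules, by 5.9 kcal/mol. Then, for the fifth entry, in electronic energy in the gas phase, the change from B3LYP-D3(BJ)/def2-SVP to ωB97X-D/6-311+G(d,p)//B3LYP-D3(BJ)/def2-SVP raises the barrier, counted from the separated molecules, by 5.2 kcal/mol. And for the sixth, in electronic energy in the gas phase, the change from B3LYP-D3(BJ)/def2-SVP to ωB97X-D/def2-TZVP//B3LYP-D3(BJ)/def2-SVP raises the barrier, counted from the separated molecules, by 6.4 kcal/mol.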